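`O=[N+]([O-])c1ccc([C:4]#[N+:6][CH2-:2])cc1.FC(F)(F)[N:7]=[CH2:3]`

As drawn, a para-nitrophenyl ring sits on carbon C4 and a trifluoromethyl group sits on nitrogen N7 in this step: `O=[N+]([O-])c1ccc([C:4]#[N+:6][CH2-:2])cc1.FC(F)(F)[N:7]=[CH2:3]>>O=[N+]([O-])c1ccc([C:4]2=[N:6][CH2:2][N:7](C(F)(F)F)[CH2:3]2)cc1`. As drawn, from left to right, this step is a 1,3-dipolar cycloaddition of a nitrile ylide to an imine.

The left side holds two molecules. The ylide `[CH2-:2][N+:6]#[C:4]c1ccc([N+](=O)[O-])cc1` has a three-atom chain of C4, N6 and C2, with a triple bond between C4 and N6. Its formal charges stand on neighbouring atoms: plus on N6, minus on the methylene end C2. The imine `[CH2:3]=[N:7]C(F)(F)F` has a double bond between its methylene carbon C3 and N7. Each of the two methylene carbons, C2 and C3, carries two hydrogens and no further group, and N6 carries no group of its own.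

The right side holds one molecule, `O=[N+]([O-])c1ccc([C:4]2=[N:6][CH2:2][N:7](C(F)(F)F)[CH2:3]2)cc1`, built on a five-membered ring of three carbons and two nitrogens. Two bonds are new there. C4-C3 forms, joining the aryl-bearing carbon of the ylide to the methylene carbon of the imine. C2-N7 forms, joining the methylene end of the ylide to the imine nitrogen, and this places C2 between the two ring nitrogens. No bond breaks outright. C3-N7 drops to a single bond. The carbon-nitrogen triple bond of the ylide appears in the product as a carbon-nitrogen double bond, the one double bond of the ring. The plus and minus charges of the ylide are gone from the drawing of the product, where the ring carries no formal charge.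

A single level serves throughout, B3LYP-D3(BJ)/def2-SVP in the gas phase, for geometries and harmonic frequencies too; throughout this class two molecules become one; both reaction energies are taken between the separate, relaxed molecules of the two sides, the reactant side's energy being taken off the product side's. This step's reaction energy: -70.6 kcal/mol in electronic energy, -65.1 kcal/mol with zero-point energy; the correction is +5.5 kcal/mol. The correction is a change in zero-point energy, the energy that every vibration keeps even at absolute zero: two molecules end as one, so free motion has turned into further vibrations, and the product side holds more zero-point energy. Leaving the class aside and counting all 22,029 computed steps in which two molecules become one, none larger than 28 non-hydrogen atoms, around a median of +4.5 kcal/mol, four in five of the corrections lie from +3.4 kcal/mol to +5.6 kcal/mol; for a similar step of a class not counted here: add 4.5 kcal/mol to its electronic reaction energy; margin 1.1 kcal/mol. That margin comes from the classes counted, most of them cycloadditions, and holds less often outside them. In this class by itself 45 steps are counted: a median correction of +5.9 kcal/mol, with four in five from +5.7 kcal/mol to +6.5 kcal/mol; this step lies under that range. For a further step of the class: add 5.9 kcal/mol to its electronic reaction energy to obtain the one with zero-point energy; margin 0.6 kcal/mol, that range's farthest reach from its median; it is the correction's spread that the margin measures: how accurate the reaction energy is at this level is another matter. For this step the count of molecules alone leads to -66.1 kcal/mol, the calculation to -65.1 kcal/mol: a gap of 1.0 kcal/mol, inside the count's margin of 1.1 kcal/mol. With the class's median instead, -70.6 kcal/mol plus 5.9 kcal/mol makes -64.7 kcal/mol, 0.4 kcal/mol away from the computed -65.1 kcal/mol, inside the class's margin of 0.6 kcal/mol; of the two the class's rule lands nearer; a step beyond the end of the class's range that lies nearer the median can still lie inside the class's margin, which is that range's longer side.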